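Let us look at what is drawn on the board, `C[C:9](=[CH2:6])[O:7][CH2:4][C:2]#[C:8]c1ccncc1>>C[C:9]([CH2:6][C:8](c1ccncc1)=[C:2]=[CH2:4])=[O:7]`. On the left, O7 carries two carbons. C9 bears a methyl group and a double bond to the methylene end C6, and C4 is a methylene joined to the alkyne carbon C2. The other alkyne carbon, C8, bears the pyridine ring.

As drawn, from left to right, this step is a propargyl Claisen-type [3,3]-sigmatropic rearrangement to an allene.

We can read the changes off the two sides: C6-C8 forms, O7-C4 breaks, C9-O7 rises to a double bond, C6-C9 drops to a single bond, C2-C8 drops from a triple to a double bond and C4-C2 rises to a double bond. At the transition state the reacting atoms form a ring of six atoms.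

How high and how far down should this go? The forecaster reasoned that the new ketone carbonyl and the new carbon-carbon bond should outweigh the enol ether bonds they replace. It reasoned that the allene would give back part of that gain. The forecaster expected the pyridine ring to help a little through conjugation with the new allene double bond. The forecaster thought the linear alkyne would have to bend, which should make the climb harder than in an all-alkene case. The enol ether donor and the electron-poor ring were expected to ease it a little.

We write one line at the top of the board: the setting, unless another is named: electronic energy, ωB97M-V/def2-TZVP//B3LYP-D3(BJ)/def2-SVP, the gas phase, with a barrier measured from the reactant at its lowest located minimum. The calculation gives the step a barrier that comes to 32.8 kcal/mol in electronic energy above the reactant at its lowest located minimum at ωB97M-V/def2-TZVP//B3LYP-D3(BJ)/def2-SVP in the gas phase. On the climb itself, the blind forecast of 30.0 kcal/mol for the barrier in electronic energy above the reactant at its lowest located minimum at ωB97M-V/def2-TZVP//B3LYP-D3(BJ)/def2-SVP in the gas phase turned out 2.8 kcal/mol too low.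

Now we go through the kinds of energy for this same saddle point. Zero-point energy comes in with a barrier that comes to 31.0 kcal/mol in electronic energy with zero-point energy above the reactant at its lowest located minimum at ωB97M-V/def2-TZVP//B3LYP-D3(BJ)/def2-SVP in the gas phase. Enthalpy gives a barrier that comes to 30.7 kcal/mol in enthalpy above the reactant at its lowest located minimum at ωB97M-V/def2-TZVP//B3LYP-D3(BJ)/def2-SVP in the gas phase. Free energy brings us to a barrier that comes to 32.4 kcal/mol in free energy (harmonic, 1 atm) above the reactant at its lowest located minimum at ωB97M-V/def2-TZVP//B3LYP-D3(BJ)/def2-SVP in the gas phase.

Treating the low modes after Grimme means that each vibration's entropy lies between that of a harmonic oscillator and that of a free rotor, the softer the vibration the closer to the rotor, while zero-point energy and enthalpy stay harmonic. With that treatment we write a barrier that comes to 31.8 kcal/mol in free energy (low modes after Grimme, 1 atm) above the reactant at its lowest located minimum at ωB97M-V/def2-TZVP//B3LYP-D3(BJ)/def2-SVP in the gas phase. A change of standard state gives a barrier that comes to 32.4 kcal/mol in free energy (harmonic, 1 M) above the reactant at its lowest located minimum at ωB97M-V/def2-TZVP//B3LYP-D3(BJ)/def2-SVP in the gas phase. The same change with the low modes treated gives a barrier that comes to 31.8 kcal/mol in free energy (low modes after Grimme, 1 M) above the reactant at its lowest located minimum at ωB97M-V/def2-TZVP//B3LYP-D3(BJ)/def2-SVP in the gas phase.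

Where does the step lead? We note a reaction energy that comes to -25.4 kcal/mol in electronic energy between the minima at the two ends of the path at B3LYP-D3(BJ)/def2-SVP in the gas phase. We also note a reaction energy that comes to -24.7 kcal/mol in electronic energy between the minima at the two ends of the path at ωB97M-V/def2-TZVP//B3LYP-D3(BJ)/def2-SVP in the gas phase. The calculation has a reaction energy that comes to -24.0 kcal/mol in electronic energy between the reactant and the product, each at its lowest located minimum at ωB97M-V/def2-TZVP//B3LYP-D3(BJ)/def2-SVP in the gas phase. The blind forecast of -18.0 kcal/mol for the reaction energy in electronic energy between the reactant and the product, each at its lowest located minimum at ωB97M-V/def2-TZVP//B3LYP-D3(BJ)/def2-SVP in the gas phase turned out 6.0 kcal/mol too high.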